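Which bonds have to be made and broken, by their atom labels, in `C[C:7](=[O:5])[N:4](C)[SiH2:1]c1c(F)c(F)c(F)c(F)c1F>>C/[C:7]([O:5][SiH2:1]c1c(F)c(F)c(F)c(F)c1F)=[N:4]\C`? Si1-O5 is the new bond on the product side, and Si1-N4 is gone.

As drawn, from left to right, this step is a 1,3-shift of a silyl group from nitrogen to oxygen.

What is the molecule on the left, `C[C:7](=[O:5])[N:4](C)[SiH2:1]c1c(F)c(F)c(F)c(F)c1F`? It is an acetamide with silicon on its nitrogen. C7 carries a methyl group, a double bond to O5 and a single bond to N4. O5 has C7 as its one partner. N4 has three partners: C7, a methyl group and Si1.

What is the molecule on the right, `C/[N:4]=[C:7](\C)[O:5][SiH2:1]c1c(F)c(F)c(F)c(F)c1F`? It is a silyl imidate. C7 carries a methyl group, a single bond to O5 and a double bond to N4. O5 now has two partners, C7 and Si1. N4 has two partners as well, C7 and a methyl group.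

What becomes of the bonds between these three atoms in the drawing? C7-O5 drops to a single bond, and N4-C7 rises to a double bond.

What sits at Si1 beside the reacting bond? Two hydrogens and a pentafluorophenyl group, a six-membered carbon ring that is joined to silicon through one ring carbon and has a fluorine on each of the other five.

How do the two sides relate as formulas? They are isomers, with the same atoms in a different connection, and each is drawn as a neutral molecule with no formal charge.

The geometries come from B3LYP-D3(BJ)/def2-SVP and stay the same at both levels; electronic energies in the gas phase are used throughout; by reaction energy is meant the difference between the reactant and the product, each at its lowest located minimum. The reaction energy of this step is 4.6 kcal/mol at B3LYP/def2-SVP, 5.8 kcal/mol at B3LYP-D3(BJ)/def2-SVP; the shift is +1.2 kcal/mol. For this class (198 counted steps), shifts run from +1.0 kcal/mol to +3.6 kcal/mol in eight cases of ten, with a median of +1.9 kcal/mol; this step is among those counted and lies inside that span. For a further step of this class, its reaction energy at B3LYP/def2-SVP plus 1.9 kcal/mol stands for the one at B3LYP-D3(BJ)/def2-SVP, give or take 1.7 kcal/mol, as far as that span reaches from the median; it is the shift's spread that the margin measures: how near either level comes to the true value is another matter. For this step the rule yields 4.6 kcal/mol plus 1.9 kcal/mol, that is 6.5 kcal/mol; the calculation at B3LYP-D3(BJ)/def2-SVP has 5.8 kcal/mol; the difference, 0.7 kcal/mol, is inside the margin.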